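`CN(C)C(=O)[C@@]1(C)C[C@:3]2(C)[N:2]=[N:4][C@H:5]1[N:1]=[N:7]2`

C3 carries a methyl group, and its other carbon neighbour is a ring methylene. C5 carries one hydrogen, and its carbon neighbour bears both a methyl group and the dimethylamide group. C3 and C5 are the bridgeheads of the bicycle. One nitrogen bridge runs through N2 and N4, and a second runs through N7 and N1. Drawn with labels, the step is `CN(C)C(=O)[C@@]1(C)C[C@:3]2(C)[N:2]=[N:4][C@H:5]1[N:1]=[N:7]2>>CN(C)C(=O)[C@@]1(C)C[C:3](C)=[N:2][N:4]=[CH:5]1.[N:1]#[N:7]`. As drawn, from left to right, this step is a retro-Diels-Alder loss of dinitrogen from the bicyclic adduct of an azine and an alkene.

C3-N7 and N1-C5 break, and N1 and N7 leave as `N#N`. C3-N2 rises to a double bond and C5-N4 rises to a double bond, while N4-N2 drops to a single bond. The ring left behind is `CC1=NN=C[C@@](C)(C(=O)N(C)C)C1`.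

The forecaster reasoned that the driving force would be very large with dinitrogen leaving. The step should then reach its transition state early, with modest stretching of the breaking bonds. The barrier should then be low. The forecaster argued that quaternary C3 would accommodate electron deficiency or radical character better than C5 with its single hydrogen. C3-N7 should therefore change before N1-C5, and N1-C5 should follow closely. The forecaster pictured a single transition state and no intermediate, a path in one stage.

Now the calculation. By bond order is meant the Wiberg bond order in the IAO basis, by charge the IAO charge. Energies are given in electronic energy at B3LYP-D3(BJ)/def2-SVP in the gas phase, unless something else is named, and a barrier is counted from the minimum at the reactant end of the path.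

How high is the climb? The calculation finds a barrier in electronic energy above the minimum at the reactant end of the path at B3LYP-D3(BJ)/def2-SVP in the gas phase that comes to 9.6 kcal/mol. Beside it stands a barrier in electronic energy above the minimum at the reactant end of the path at ωB97M-V/def2-TZVP//B3LYP-D3(BJ)/def2-SVP in the gas phase that comes to 12.4 kcal/mol. The blind forecast of 14.0 kcal/mol for the barrier in electronic energy above the minimum at the reactant end of the path at B3LYP-D3(BJ)/def2-SVP in the gas phase came out 4.4 kcal/mol too high.

Where on the path does the transition state lie? The transition state lies at 29% of the stretch of the path in which the bonds change. The blind forecast that the transition state would be early does not hold: judged by how far the bond changes have come, the transition state is central.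

Do C3-N7 and N1-C5 change together or one after the other? The forecast that C3-N7 would change before N1-C5 along the path does not hold: along the path C3-N7 and N1-C5 change together. Taken bond by bond, C3-N7 is half changed at 34% of the stretch of the path in which the bonds change, and N1-C5 is half changed at 36% of that stretch. Now the shape of the path. The blind forecast that the path would run in one stage holds: the path runs in one stage.

Turning to C3-N7 and N1-C5 once more, at 50% of the stretch of the path in which the bonds change the electronic energy at B3LYP-D3(BJ)/def2-SVP in the gas phase is 3.2 kcal/mol above the minimum at the reactant end of the path, with C3-N7 at 2.03 Å (bond order 0.27), N1-C5 at 2.00 Å (0.30). Next, at 98% of that stretch the energy is -19.3 kcal/mol, with C3-N7 at 2.47 Å (bond order 0.05), N1-C5 at 2.45 Å (0.06). The point at 98% of that stretch is not the path's end: its energy stands 22.0 kcal/mol above the minimum at the product end of the path. The calculation gives a reaction energy of -41.3 kcal/mol in electronic energy between the minima at the two ends of the path at B3LYP-D3(BJ)/def2-SVP in the gas phase.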